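`C[C@@H:6]1[CH:9]=[CH:8][S:5]1>>C/[CH:6]=[CH:9]/[CH:8]=[S:5]`

`Brc1ccc([C@@H:6]2[CH:9]=[CH:8][S:5]2)cc1>>Brc1ccc(/[CH:6]=[CH:9]/[CH:8]=[S:5])cc1`

Read from left to right, both reactions drawn here are of one class: each is a four-electron ring opening of a 2H-thiete.

What stays the same in both reactions is the ring and the way it opens. Each starting molecule is a four-membered ring of S5, C6, C9 and C8. Sulfur S5 is bonded to C6 and C8, C8 and C9 carry the ring's double bond, and C6 is the saturated ring carbon, holding one hydrogen and the group. In the methyl member and the 4-bromophenyl member alike, S5-C6 breaks. No other bond breaks, and no new link appears between atoms that were apart. The rest of the ring stays connected: S5-C8 rises to a double bond, C9-C6 rises to a double bond, and C8-C9 drops to a single bond.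

The one change between the two is the group on C6. The methyl member has a methyl group there; the 4-bromophenyl member has a benzene ring with bromine para to its link to C6. The group sits directly on a reacting atom, an end of the bond that breaks. Each product is an open chain, a thioaldehyde: S5 is double-bonded to C8 at one end, and the double bond C9-C6 carries the group at the other.

Each structure is the one optimised in the gas phase, with the solvent model added by a single-point calculation; the zero of both barriers is the reactant at its lowest located minimum; the barriers are given in electronic energy, all of them at B3LYP-D3(BJ)/def2-SVP; a gap is called only where it is larger than 1.0 kcal/mol.

The barriers in the gas phase are 20.8 kcal/mol for the methyl member and 14.5 kcal/mol for the 4-bromophenyl member; between the two lies a gap of 6.3 kcal/mol, the 4-bromophenyl member being the lower.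

In a conductor-like polarizable continuum model of toluene one finds a barrier of 20.0 kcal/mol for the methyl member and of 13.8 kcal/mol for the 4-bromophenyl member: the two lie 6.2 kcal/mol apart, and the 4-bromophenyl member has the lower barrier.

The change from the gas phase to the conductor-like model of toluene moves the methyl member's barrier by -0.8 kcal/mol and the 4-bromophenyl member's by -0.7 kcal/mol; the 4-bromophenyl member's barrier less the methyl member's makes a gap of -6.3 kcal/mol before the change and of -6.2 kcal/mol after, a move of 0.1 kcal/mol.

Among 114 counted pairs that 91 reactions of the class form, a barrier's move has a median size of 0.6 kcal/mol, a gap's move one of 0.2 kcal/mol, and eight of ten gaps move by no more than 0.5 kcal/mol; 72 of the pairs have a gap that is called in the gas phase: in the conductor-like model of toluene the order is kept in 69 of these, turned round in none and too close to call in 3; this pair is among those counted.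

When a further pair of the class is taken up, the gap in the gas phase carries over to the conductor-like model of toluene as it is, within 0.5 kcal/mol in eight cases of ten; the barriers themselves move at least twice as far: 0.6 kcal/mol in the median against 0.2 kcal/mol; none of these numbers says how accurate the continuum model is.

This pair's gap moves by 0.1 kcal/mol, within the allowance of 0.5 kcal/mol; the order of the two holds, with the 4-bromophenyl member the lower in the gas phase as in the conductor-like model of toluene.

How often such an estimate holds was counted on some computed cases of the class; for further cases it may hold less often.

On the same geometries the more reliable ωB97M-V/def2-TZVP gives gas-phase barriers of 26.5 kcal/mol for the methyl member and 22.3 kcal/mol for the 4-bromophenyl member.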